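`CC[S:1]([CH2:8][CH3:4])=[N:5]C(=O)c1cccc(C#N)c1`

Which of H4-N5, H4-C4 and C8-S1 have to be made, and which have to be broken? You can read that off the reaction as drawn: `CC[S:1]([CH2:8][CH3:4])=[N:5]C(=O)c1cccc(C#N)c1>>[CH2:4]=[CH2:8].CC[S:1][NH:5]C(=O)c1cccc(C#N)c1`. As drawn, from left to right, this step is a syn elimination of a sulfilimine over five centres, the nitrogen taking the beta hydrogen, giving an alkene and a sulfenamide.

What do you have on the left? One molecule, `CC[S:1]([CH2:8][CH3:4])=[N:5]C(=O)c1cccc(C#N)c1`, with no formal charge on any atom as drawn. Its sulfur, S1, carries two ethyl groups and has a double bond to N5. Which ethyl group takes part? The one bound through C8, a methylene carbon, whose neighbour C4 is a methyl carbon bearing H4. N5 bears an acyl group, whose carbonyl carbon is joined to a benzene ring with a cyano group meta to the carbonyl.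

And on the right? Two molecules: the alkene `C=C` and the sulfenamide `CCSNC(=O)c1cccc(C#N)c1`.

Now take the bonds one at a time. H4-N5 is the new bond, and it gives the sulfenamide its N-H group. H4-C4 breaks, and C8-S1 breaks as well, which makes one bond formed and two broken. What becomes of the two carbons you have freed from S1 and H4? C4-C8 rises to a double bond, and you now count two hydrogens on each of C4 and C8. Look at the link between sulfur and nitrogen as well: you find the sulfur-nitrogen bond drawn double on the left and single on the right.

The geometries, the harmonic frequencies and the energies all come from one level, B3LYP-D3(BJ)/def2-SVP in the gas phase; the class is one in which one molecule becomes two; both reaction energies are taken between the separate, relaxed molecules of the two sides, the reactant side's energy being taken off the product side's. This step's reaction energy is 4.3 kcal/mol in electronic energy and 1.6 kcal/mol with zero-point energy: a correction of -2.7 kcal/mol. Every vibration keeps some energy even at absolute zero, its zero-point energy, and the correction is the change of that energy; where one molecule splits, some of its vibrations turn into translation and rotation of the two parts, which takes from the product side's zero-point energy. Over 8,900 computed steps of every class in which one molecule becomes two (up to 27 non-hydrogen atoms), the corrections centre on a median of -3.7 kcal/mol, with four in five between -5.0 kcal/mol and -2.4 kcal/mol; so the rule by the count of molecules reads, for a step of no known class: its electronic reaction energy less 3.7 kcal/mol, with 1.3 kcal/mol as the margin. Counting this class alone, 95 steps give a median correction of -2.6 kcal/mol, four in five between -3.0 kcal/mol and -2.3 kcal/mol; this step's own correction lies inside that range. With the class known, take 2.6 kcal/mol off a further step's electronic reaction energy to get the one with zero-point energy, with a margin of 0.4 kcal/mol (how far that range reaches from its median: at least four in five of the counted steps stay within that margin); the margins told here describe the correction's spread, not the reaction energy's accuracy. The rule by the count of molecules, worked on this step, gives 0.6 kcal/mol where the calculation has 1.6 kcal/mol: 1.0 kcal/mol apart, inside that rule's margin of 1.3 kcal/mol. With the class's median instead, 4.3 kcal/mol less 2.6 kcal/mol makes 1.7 kcal/mol, 0.1 kcal/mol away from the computed 1.6 kcal/mol, inside the class's margin of 0.4 kcal/mol; on this step the class's rule is the closer of the two.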